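The question: for the step `[c:4]1(c(cc[c:3]([cH:2]1)OC(F)(F)F)CN[C@H]1Cn2c(nc(c2)[N+]([O-])=O)OC1)F.[CH3:7]>>[O-][N+](c1cn2c(n1)OC[C@H](C2)NCC1=[C:4](F)[C@H:2]([CH3:7])[C:3](C=C1)OC(F)(F)F)=O`, how large is the barrier, and how long is C2-C7 in the transition state?

The forecaster could see the structures and the bonds that change; it could see no number of the calculation. What happens here is an addition of a small carbon radical to a carbon of a six-membered aromatic ring. The reacting ring carbon is C2, which carries a hydrogen and stands between C3, bearing the trifluoromethoxy group, and C4, bearing fluorine. C7 is the carbon of the methyl radical. In the product C2 is bonded to C7 and keeps its hydrogen, and C3-C2 and C2-C4 are drawn as single bonds.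

The forecaster reasoned that the barrier should be close to that of benzene or slightly lower. It expected the fluorine and the trifluoromethoxy group to lower the ring's acceptor orbital, which should assist the weakly nucleophilic methyl radical a little. It expected only a small penalty from the substituents beside C2, with the methyl group approaching perpendicular to the ring. The forecaster reasoned that a weak long-range attraction might also slightly lower the saddle point relative to the separated species. The forecaster expected C2-C7 in the transition structure to be typical of an early radical addition to an arene. It reasoned that this bond should be marginally shorter than for an alkene because the ring must give up its aromatic character.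

The coordinates and energies are those of OrbMol v2, which is a neural network potential. For the energies, gas-phase electronic energy is meant, counted from the isolated molecules. The addition of the methyl radical has a barrier of 8.3 kcal/mol. On that height, the blind guess of 8.0 kcal/mol for the barrier ended up 0.3 kcal/mol too low. The step as a whole comes out with a reaction energy of -18.3 kcal/mol, between the separated, relaxed molecules of the two sides. The path was traced from a single starting conformer.

Now the geometry. The ring bonds on either side of C2 appear as C3-C2 at 1.38 Å at the path's reactant end and C2-C4 at 1.38 Å in the path's first minimum. The same two bonds show C3-C2 of length 1.41 Å at the transition state and C2-C4 at 1.40 Å at the saddle. They then show C3-C2 at 1.49 Å at the path's end and C2-C4 at 1.49 Å at the path's end, with C2-C7 at 1.54 Å at the product end of the path for the new bond. The forming bond itself shows a C2-C7 length of 2.18 Å at the saddle. The forecast of 2.29 Å for C2-C7 ended up 0.11 Å too long. The potential imitates ωB97M-V/def2-TZVPD. A shift fitted to DFT on steps of this kind raised the energy of the separated reactants by four tenths of a kcal/mol.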